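The bonds to be made and broken can be read off `N#CCC[S:6][O:1][CH2:5][C:7]#[CH:4]>>N#CCC[S@:6]([CH:4]=[C:7]=[CH2:5])=[O:1]`: C4-S6 forms and C5-O1 breaks. As drawn, from left to right, this step is a [2,3]-sigmatropic rearrangement of a propargylic sulfenate to an allenyl sulfoxide.

The starting material `[CH:4]#[C:7][CH2:5][O:1][S:6]CCC#N` is an open chain with no ring and no formal charge. Its sulfur, S6, carries two single bonds: one to O1 and one to a carbon of an arm in which two methylene groups lead out to a cyano group. O1 is singly bonded to C5, a methylene carbon, and C5 is singly bonded to C7. C7 is one end of a carbon-carbon triple bond, C4-C7, and C4, the other end, bears one hydrogen. The alkyne is therefore terminal, and the carbon that has to reach sulfur is C4, four bonds away from S6 along the chain. S6, O1, C5, C7 and C4 are the reacting atoms, and at the saddle point they form a ring of five atoms. The cyanoethyl arm stands on S6 in reactant and product alike, and none of its bonds is among those that change.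

In `[CH2:5]=[C:7]=[CH:4][S@:6](=[O:1])CCC#N`, S6 bears the new bond to C4, and O1-S6 rises to a double bond, which leaves O1 as an oxygen bonded to sulfur alone. C7-C5 rises to a double bond, and C4-C7 is drawn as double where it was triple, giving an allene that runs from C4 through C7 to C5, with C5 a methylene end. S6 is drawn with a defined configuration.

The geometries come from B3LYP-D3(BJ)/def2-SVP; the barriers, electronic energies in the gas phase, count from the reactant at its lowest located minimum. At B3LYP-D3(BJ)/def2-SVP this step's barrier is 23.2 kcal/mol, at ωB97M-V/def2-TZVP 24.7 kcal/mol: a move by +1.5 kcal/mol. That move has a median of +1.5 kcal/mol in its class (66 steps computed alike) and runs from +0.2 kcal/mol to +2.8 kcal/mol in eight of ten: this step lies inside that span. The barrier at B3LYP-D3(BJ)/def2-SVP with the class's median added came within 1.3 kcal/mol of the barrier at ωB97M-V/def2-TZVP in eight of ten or more of these steps: allow for as much on a next step of the class. On this step itself 23.2 kcal/mol with the median added gives 24.7 kcal/mol, 0.0 kcal/mol from the 24.7 kcal/mol at ωB97M-V/def2-TZVP: within that allowance; taken as it is, the barrier at B3LYP-D3(BJ)/def2-SVP misses that at ωB97M-V/def2-TZVP by 1.5 kcal/mol; this step is itself among the 66 steps counted.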